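What could the forecaster see, and what could it not? It had the drawn reactant, `[N-:8]=[N+:5]=[CH:4][C:3](=O)[CH2:9]c1cccnc1`, and the list of bonds that change. C3 is a carbonyl carbon joined to C9 and to C4. C4 carries the diazo unit of N5 and N8. C9 is a methylene carbon attached to a pyridine ring. On the product side stand dinitrogen, with N5-N8 now a triple bond, and a molecule in which C9 is bonded to C4 and C3-C4 has become a double bond. So C4-N5 breaks, C9-C3 breaks and C9-C4 forms. Hidden from the forecaster were every energy and every distance at the saddle point.

What would set the height of the climb? The forecaster reasoned that negative character shared between C4 and the carbonyl oxygen would stabilise the reactant and raise the barrier. The forecaster argued that the carbon-nitrogen bond would have to lengthen before its electron pair could turn toward the migrating carbon, but it was mistaken about that pair, which leaves with the dinitrogen while C9 migrates with the C9-C3 pair. The forecaster judged that the pyridine ring would make C9 a weaker migrator than a phenyl-bearing carbon, which would push the barrier a little above a simple aryl shift. The forecaster concluded with one figure for the barrier.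

What would the saddle point look like? The forecaster expected a strongly downhill step, so it inferred that the saddle point should resemble the reactant. The forecaster expected C9-C3 to be stretched only modestly beyond a normal single bond, and it expected C9-C4 to be still long. It pictured the nitrogen as largely detached at that point. The forecaster concluded that the transition state would be early.

Each of these claims needs a number, and the energies come first. Energies are given in electronic energy at ωB97M-V/def2-TZVP//B3LYP-D3(BJ)/def2-SVP in the gas phase, unless something else is named, and a barrier is counted from the reactant at its lowest located minimum. How far apart do the two ends of the step lie? The step carries a reaction energy in electronic energy between the separate, relaxed molecules of the two sides at ωB97M-V/def2-TZVP//B3LYP-D3(BJ)/def2-SVP in the gas phase that comes to -32.3 kcal/mol. And how high is the climb between them? The computed profile has a barrier of 33.8 kcal/mol in electronic energy above the reactant at its lowest located minimum at ωB97M-V/def2-TZVP//B3LYP-D3(BJ)/def2-SVP in the gas phase. The blind forecast of 28.0 kcal/mol for the barrier in electronic energy above the reactant at its lowest located minimum at ωB97M-V/def2-TZVP//B3LYP-D3(BJ)/def2-SVP in the gas phase lies 5.8 kcal/mol under the calculated value.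

Now the geometry, starting with the new bond. What distance separates C9 from its new partner? The path ends with a C9-C4 distance of 1.51 Å at the product end of the path and passes the saddle point with a C9-C4 distance of 2.23 Å at the transition state. The forecast of 2.05 Å for C9-C4 is 0.18 Å shorter than the calculated value.

What of the bond that C9 must give up? The path opens with a C9-C3 distance of 1.53 Å at the reactant end of the path and reaches the saddle point with a C9-C3 distance of 1.62 Å at the transition state. The forecast of 1.65 Å for C9-C3 is 0.03 Å longer than the calculated value and counts as a hit.

The same question for the departing nitrogen brings a C4-N5 distance of 1.31 Å at the reactant end of the path and a C4-N5 distance of 2.16 Å at the transition state.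

Distances alone leave a question open, and a second scale is needed to answer it. Charges are IAO charges and bond orders are Wiberg bond orders in the IAO basis, at B3LYP-D3(BJ)/def2-SVP. Which charges answer to the departure of the nitrogen? The nitrogen itself shows N5 with a charge of 0.26 e at the reactant end of the path and N5 with a charge of 0.05 e at the transition state. For the bonds, the saddle point has C9-C4 with a bond order of 0.17, C9-C3 with a bond order of 0.77 and C4-N5 with a bond order of 0.23. Beside these stand C3-C4 with a bond order of 1.38 and N5-N8 with a bond order of 2.95. In terms of progress, C4-N5 stands at 83% of its change in bond order, while C9-C4 stands at 17% of its change in bond order and C9-C3 stands at 20% of its change in bond order. Along the path C9-C4 lags behind C4-N5, and along the path C9-C3 lags behind C4-N5. Along the path the bonds change in one stage, with a synchronicity of 0.46 at the transition state. Across the step, the three forming and breaking bonds have made 40% of their change in bond order on average at the transition state. On the position of the saddle point, the blind forecast that the transition state would be early holds: the saddle point is early.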